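On seeing `c1(sccc1)/C=C/C(c1ccc(OCC(N[c:7]2ccc3C(=O)OC[c:5]3[cH:8]2)=O)cc1)=O.[CH3:2]>>C(C(=O)N[C:7]1C=CC2=[C:5]([C@@H:8]1[CH3:2])COC2=O)Oc1ccc(cc1)C(/C=C/c1sccc1)=O`, the forecaster thought at once of the methyl radical as reactive and nearly neutral in polarity. The change drawn is an attack of a small carbon radical at a carbon of a six-membered aromatic ring. The forecaster reasoned that attack at C8 would make that carbon tetrahedral and give a cyclohexadienyl radical. The forecaster expected this to cost the ring its aromatic character. It reasoned that the transition state should come early with a long forming bond. The forecaster expected the spin to spread over C7, C5 and the ring carbon para to C8. The forecaster argued that the lone pair of the amide nitrogen on C7 could stabilise the developing radical to a small degree. The lactone carbonyl was thought to offer little direct help since its ring carbon should be a node of the spin. The methylene group at C5 should add a small stabilisation. The forecaster judged the hindrance at C8 to be small for so compact a radical. The forecaster concluded that the electronic barrier should lie slightly below that of an unsubstituted benzene ring because of the help from the amide. It assumed that bringing two separate species together would cost translational and rotational entropy and would add to the free energy.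

The calculation comes next. The source of both geometries and energies is OrbMol v2 (a neural network potential). Barriers count from the separate molecules, as gas-phase free energy (298 K, 1 atm, Grimme's treatment of low modes). In the reactant, C7-C8 and C5-C8 are bonds of the six-membered aromatic ring, and in the product as drawn each is a single bond. C8 in the product carries the methyl carbon C2 and one hydrogen. On the amide side of C8, the ring bond shows C7-C8 measuring 1.40 Å at the path's start, a C7-C8 distance of 1.42 Å in the transition state and a C7-C8 distance of 1.51 Å at the path's end. On the methylene side, the ring bond shows C5-C8 of length 1.38 Å at the reactant end, a C5-C8 distance of 1.40 Å at the saddle and a C5-C8 distance of 1.49 Å at the path's end. Between C8 and C2 the saddle point shows C8-C2 at 2.19 Å at the saddle point, and the guess of 2.29 Å for C8-C2 lay 0.10 Å too long. For the same pair the product has C8-C2 at 1.55 Å at the end of the path.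

The energies of the step remain. The step as drawn comes with a reaction energy that comes to -6.2 kcal/mol between the separated, relaxed molecules of the two sides. The saddle point carries a barrier that comes to 17.9 kcal/mol, and the blind forecast of 15.5 kcal/mol for the barrier turned out 2.4 kcal/mol too low. The path was traced from a single starting conformer. The potential stands in for ωB97M-V with def2-TZVPD. The energy of the separated reactants was raised by four tenths of a kcal/mol, to match DFT on related steps.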